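`C[CH2:1][CH:8](N)[NH:4][C:5](=O)O`

Which bonds have to be made and broken, C1-C5 on the one hand and C8-C1 and N4-C5 on the other, in `C[CH2:1][CH:8](N)[NH:4][C:5](=O)O>>[H]/[N:4]=[CH:8]/N.C[CH2:1][C:5](=O)O`, and what do two kinds of calculation give for the barrier of this step? The class of this step gathers steps that start from one molecule, drawn from two public data sets and recomputed alike, in each of which, as here, a carbon-carbon bond forms, a carbon-carbon bond breaks, a carbon-nitrogen bond breaks and a carbon-nitrogen single bond becomes a double bond. In the steps of one class the same bonds change and the same ones share an atom; the members have at most 10 non-hydrogen atoms. The reactant is a single molecule, a carbamic acid with a substituent on its nitrogen. Its carboxyl carbon C5 bears a carbonyl oxygen and a hydroxyl group and is bonded to N4. N4 bears one hydrogen and is bonded to C8. C8 carries two nitrogens, N4 and an amino group, and it also bears one hydrogen and C1. C1 is the methylene carbon of an ethyl group. C8-C1 breaks, which takes the ethyl group off C8, and N4-C5 breaks, which takes the carboxyl group off N4. C1-C5 forms, and C8-N4 rises to a double bond. At the saddle point the reacting atoms C1, C5, N4 and C8 form a ring of four atoms. The two product molecules are propanoic acid, with the ethyl group now on the carboxyl carbon C5, and formamidine, with N4 doubly bonded to C8. The geometries come from B3LYP-D3(BJ)/def2-SVP; the barriers, electronic energies in the gas phase, count from the minimum at the reactant end of the path. Between M06-2X/def2-TZVP and ωB97M-V/def2-TZVP this step's barrier moves by -1.2 kcal/mol: from 89.8 kcal/mol to 88.6 kcal/mol. The class's own record, 162 steps computed alike: a median move of -0.3 kcal/mol, eight of ten from -1.4 kcal/mol to +1.0 kcal/mol: this step lies inside that span. A small median move, -0.3 kcal/mol: the allowance is what to mind; the barrier at ωB97M-V/def2-TZVP of a next step computed alike is estimated by its barrier at M06-2X/def2-TZVP with the class's median added, give or take 1.3 kcal/mol: it held in eight of ten or more of these steps. Taken as it is, this step's barrier at M06-2X/def2-TZVP misses the one at ωB97M-V/def2-TZVP by 1.2 kcal/mol; with the median added it reads 89.5 kcal/mol and misses by 0.9 kcal/mol: within the allowance. The 162 steps counted include this step.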